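`c1cc(C(=O)Nc2ccc(C(O)=O)c([c:6]2)OC[CH:3]=[CH2:1])cc(N2S(=O)(=O)CCC2=O)c1`

Look at two bonds in this reaction, C1-C6 and C1-C3: `c1cc(C(=O)Nc2ccc(C(O)=O)c([c:6]2)OC[CH:3]=[CH2:1])cc(N2S(=O)(=O)CCC2=O)c1>>O=C1N(c2cccc(C(Nc3[c:6]4[CH2:1][CH:3]COc4c(C(=O)O)cc3)=O)c2)S(=O)(CC1)=O`. C1-C6 is the new bond, nothing breaks as drawn, and C1-C3 drops to a single bond. The drawing shows an attack of an aryl radical on an allyl group that closes a six-membered ring.

What sits on the reacting atoms? C6 is the ring carbon that bears the radical in the reactant. Its two ring neighbours are the carbon bearing the amide nitrogen and the carbon bearing the ether oxygen of the allyl group. The carboxylic acid group stands on the next ring carbon beyond that oxygen. Now the alkene: which of its carbons bonds to C6? You can read that off the drawing. C1 is the terminal methylene, and C3 is the inner carbon, joined through a second methylene to the ether oxygen. In the product, C1 is a methylene between C6 and C3, and the radical sits on C3.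

How far apart are C1 and C6 at the saddle? The computed structure shows C1-C6 of length 2.32 Å at the transition state, and the finished bond shows C1-C6 at 1.51 Å at the end of the path. And what about the alkene? Set three pictures side by side and you get C1-C3 at 1.32 Å at the reactant end of the path, C1-C3 at 1.35 Å in the transition state and C1-C3 at 1.48 Å at the product end.

Now you can ask about energy. For the energies, gas-phase electronic energy is meant, measured from the minimum at the start of the path. OrbMol v2 (a neural network potential) provided both geometries and energies. How high is the climb? The computation yields a 9.7 kcal/mol barrier. And what is the balance of the whole step? It comes out with a reaction energy of -34.7 kcal/mol, from start to end of the path. The path was traced from one starting conformer. The potential imitates ωB97M-V/def2-TZVPD.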